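What has to be made and broken to turn one side of this step into the other: `C[Si](C)(C)[C-:3]([CH:5]=[CH2:4])[N+:8](C)=[CH2:7]>>C[Si](C)(C)[C:3]1=[CH:5][CH2:4][CH2:7][N:8]1C`?

C7-C4 forms, and it is the one new bond of the step, joining the two terminal methylene carbons. N8-C7 drops to a single bond. C5-C4 drops to a single bond too. C3-C5 rises to a double bond.

As drawn, from left to right, this step is a 1,5-electrocyclisation of a C-vinyl azomethine ylide.

The reactant, `[CH2:4]=[CH:5][C-:3]([N+:8](=[CH2:7])C)[Si](C)(C)C`, is an open chain with two formal charges of opposite sign, negative on C3 and positive on N8, and the molecule as a whole is neutral. Its two double bonds are N8-C7, which ends in the methylene carbon C7, and C5-C4, the double bond of the vinyl group, which ends in the methylene carbon C4. As drawn, the step breaks no bond outright. C3 also bears a trimethylsilyl group, and N8 bears a methyl group. The product, `C[N:8]1[CH2:7][CH2:4][CH:5]=[C:3]1[Si](C)(C)C`, is a five-membered ring made of N8, C3, C5, C4 and C7. It carries no formal charges, and its one double bond, C3-C5, lies inside the ring, with the trimethylsilyl group on the ring carbon C3.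

In this class one molecule becomes another; the geometries, the harmonic frequencies and the energies all come from one level, B3LYP-D3(BJ)/def2-SVP in the gas phase; both reaction energies are taken between the reactant and the product, each at its lowest located minimum, the reactant side's energy being taken off the product side's. A correction of +1.3 kcal/mol leads from this step's reaction energy of -41.0 kcal/mol in electronic energy to -39.7 kcal/mol with zero-point energy. Zero-point energy is what vibrations hold even at absolute zero; as many molecules leave as entered, and what changes is how stiff the vibrations are. Taking every class together, over 14,077 computed steps in which one molecule becomes another, none larger than 26 non-hydrogen atoms, the median of the corrections is 0.0 kcal/mol and four in five fall between -0.9 kcal/mol and +1.8 kcal/mol; for a step whose class is not counted, that gives: the electronic reaction energy as it stands, margin 1.8 kcal/mol. For the 124 steps counted in this class alone the correction has a median of +2.1 kcal/mol and spans +1.8 kcal/mol to +2.5 kcal/mol in four cases of five; this step's own correction lies under that range. To estimate the reaction energy with zero-point energy of a further step of this class, add 2.1 kcal/mol to its electronic reaction energy and allow 0.4 kcal/mol, as far as that range reaches from the median; a margin here is on the correction alone, not on the reaction energy's own accuracy. Here the rule by the count of molecules leaves -41.0 kcal/mol as it stands, and the calculation gives -39.7 kcal/mol: a gap of 1.3 kcal/mol, inside that rule's margin of 1.8 kcal/mol. The class's rule on this step: -41.0 kcal/mol plus 2.1 kcal/mol gives -38.9 kcal/mol, 0.8 kcal/mol from the computed -39.7 kcal/mol, outside the class's margin of 0.4 kcal/mol; the nearer estimate is the class's.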